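`Oc1[nH]c[n:4][cH:9]1`

Two bonds to deal with. C9-H9 breaks. N4-H9 forms. That is the whole list, and I commit to it.

I look at the reactant, `Oc1[nH]c[n:4][cH:9]1`. It is a five-membered ring with two nitrogen atoms and a hydroxyl group. C9 is a ring carbon and it carries H9. N4 is the ring nitrogen that has no hydrogen of its own. C9 and N4 are direct neighbours in the ring. So H9 moves from one atom to the atom next door.

Now the product, `Oc1[nH][cH+][nH:4][c-:9]1`. N4 holds the former H9. C9 has nothing left but its two ring neighbours, and it is drawn with a negative formal charge. The carbon between the two nitrogen atoms is drawn with a positive formal charge. Both nitrogen atoms now bear a hydrogen. The hydroxyl group is untouched.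

What does the saddle point look like? H9 sits between C9 and N4, and these three reacting atoms form a ring of three atoms there. I note that and move on.

The saddle point and the minima on both sides were optimised at B3LYP-D3(BJ)/def2-SVP. The other levels are single points on those structures. What do I want to know? How high is the climb at the geometry's own level? What do the other two levels give for it? How much does the number move from level to level?

I need a convention before any energy: energies are given in electronic energy at B3LYP-D3(BJ)/def2-SVP in the gas phase, unless something else is named, and a barrier is counted from the minimum at the reactant end of the path.

The barriers come next, level by level. The calculation gives this: keeping the structures of the saddle point and of the minima on both sides as B3LYP-D3(BJ)/def2-SVP gave them, the barrier in electronic energy above the minimum at the reactant end of the path in the gas phase is 83.6 kcal/mol at B3LYP-D3(BJ)/def2-SVP, 83.3 kcal/mol at M06-2X/def2-TZVP and 83.0 kcal/mol at ωB97M-V/def2-TZVP.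

Next the energy of the step, again level by level. At the geometry's own level the calculation gives a reaction energy of 41.5 kcal/mol in electronic energy between the minima at the two ends of the path at B3LYP-D3(BJ)/def2-SVP in the gas phase. The next level gives a reaction energy of 41.1 kcal/mol in electronic energy between the minima at the two ends of the path at M06-2X/def2-TZVP//B3LYP-D3(BJ)/def2-SVP in the gas phase. The third gives a reaction energy of 41.0 kcal/mol in electronic energy between the minima at the two ends of the path at ωB97M-V/def2-TZVP//B3LYP-D3(BJ)/def2-SVP in the gas phase.

Now the shifts of the barrier, in the same order of levels. In electronic energy in the gas phase, the change from B3LYP-D3(BJ)/def2-SVP to M06-2X/def2-TZVP//B3LYP-D3(BJ)/def2-SVP moves the barrier, counted from the minimum at the reactant end of the path, by 0.3 kcal/mol, which counts as about the same. In electronic energy in the gas phase, the change from B3LYP-D3(BJ)/def2-SVP to ωB97M-V/def2-TZVP//B3LYP-D3(BJ)/def2-SVP moves the barrier, counted from the minimum at the reactant end of the path, by 0.6 kcal/mol, which counts as about the same.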